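`O=[C:4]=[CH:1]Cl.CC(C)(C)[CH:8]=[O:7]`

Two bonds have to form: C1-C8 and C4-O7. C1-C4 drops to a single bond. C8-O7 drops to a single bond. I read the partners next. One is `O=[C:4]=[CH:1]Cl`. It has the chlorine and a hydrogen on C1, and C4 is bonded to C1 and to its own oxygen. The other is `CC(C)(C)[CH:8]=[O:7]`. It has the tert-butyl group and a hydrogen on C8, and O7 is its carbonyl oxygen. So C1 meets C8 and C4 meets O7, and the two molecules join at both ends. The oxygen on C4 stays outside the ring as a carbonyl oxygen. The product has a four-membered ring with one oxygen in it. Written with labels for the trans lactone, the change is `O=[C:4]=[CH:1]Cl.CC(C)(C)[CH:8]=[O:7]>>CC(C)(C)[C@H:8]1[C@H:1](Cl)[C:4](=O)[O:7]1`.

Here is the fork. Both C1 and C8 become stereocentres in the ring. One path is the trans lactone path and ends at `CC(C)(C)[C@@H]1OC(=O)[C@H]1Cl`. The other is the cis lactone path and ends at `CC(C)(C)[C@H]1OC(=O)[C@H]1Cl`. Both begin from the same two molecules. In what they make and break, I find one list for both.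

I fix one term now: by bond order is meant the Wiberg bond order in the IAO basis, at B3LYP-D3(BJ)/def2-SVP. Then I set out what is open. How close are the reacting atoms at each transition state? How far has each pair of bonds come there? How high is each barrier? What goes along with the barrier?

I take the trans lactone path now. The optimised saddle point has C1-C8 at 2.42 Å and C4-O7 at 1.69 Å at the transition state of the trans lactone path. How far have the two bonds come here? On average the two forming bonds stand at 37% of their change in bond order. How evenly do they move? I read off a synchronicity of 0.72 at the transition state of the trans lactone path.

I turn to the cis lactone path. Its computed saddle point shows C1-C8 at 2.29 Å and C4-O7 at 1.85 Å at the transition state of the cis lactone path. I ask the same question of this pair of bonds. On average the two forming bonds stand at 31% of their change in bond order. For the evenness of their motion I get a synchronicity of 0.86 at the transition state of the cis lactone path. I place both saddle points along their paths: the transition state is early in both paths.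

Now I need heights. Barriers are counted from the separated molecules; unless something else is named they are given in electronic energy, in the gas phase, at ωB97M-V/def2-TZVP//B3LYP-D3(BJ)/def2-SVP. I put the two transition states on one scale. From the cis lactone path to the trans lactone path the barrier in electronic energy above the separated molecules at ωB97M-V/def2-TZVP//B3LYP-D3(BJ)/def2-SVP in the gas phase goes down by 2.0 kcal/mol, from 17.9 kcal/mol to 15.9 kcal/mol. For the fork itself, the trans lactone path is favoured over the cis lactone path, of the paths computed.

What sets the two saddle points apart? I go one quantity at a time. I begin with the carbon-carbon contact. In the calculation, C1-C8 at the transition state of the cis lactone path, 2.29 Å, is shorter than that bond at the transition state of the trans lactone path, 2.42 Å. Now the two forming bonds as a pair. How far have they come on each path? Side by side, the mean share of their change in bond order that the two forming bonds have made at the transition state of the cis lactone path, 31%, is smaller than that at the transition state of the trans lactone path, 37%. And how evenly do they move? Here the synchronicity at the transition state of the trans lactone path, 0.72, is smaller than that at the transition state of the cis lactone path, 0.86.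

I look at the two ring products next. For these lactones, the reaction energy in electronic energy between the separate, relaxed molecules of the two sides at ωB97M-V/def2-TZVP//B3LYP-D3(BJ)/def2-SVP in the gas phase on the trans lactone path, -38.7 kcal/mol, is lower than that on the cis lactone path, -36.2 kcal/mol. I check the two heights once more, from the geometry calculation: the barrier in electronic energy above the separated molecules at B3LYP-D3(BJ)/def2-SVP in the gas phase on the cis lactone path, 14.2 kcal/mol, is higher than that on the trans lactone path, 11.7 kcal/mol. One distance remains, the carbon-oxygen contact. At the two saddle points, C4-O7 at the transition state of the cis lactone path, 1.85 Å, is longer than that bond at the transition state of the trans lactone path, 1.69 Å. Does the barrier go along with the C4-O7 distance at the transition state? In this pair the lower barrier in electronic energy above the separated molecules at ωB97M-V/def2-TZVP//B3LYP-D3(BJ)/def2-SVP in the gas phase goes with the shorter C4-O7 distance at the transition state.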